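`COC(=O)C[N:1](C)C.C[CH:9](C)[F:5]`

I start with what is drawn. N1 carries two methyl groups and a methylene group. That methylene leads straight to the ester group, so the ester carbonyl carbon stands one carbon away from N1. C9 carries two methyl groups, one hydrogen and F5. I write the step down: `COC(=O)C[N:1](C)C.C[CH:9](C)[F:5]>>COC(=O)C[N+:1](C)(C)[CH:9](C)C.[F-:5]`. The step drawn here, read from left to right, is a Menshutkin reaction (an amine with an alkyl halide).

Two bonds change. N1-C9 forms. C9-F5 breaks. N1 is neutral on the left and bears a formal positive charge on the right. F5 ends as fluoride with a formal negative charge.

Now the expectation from these structures. The forecaster reasoned that N1 would attack C9 and displace F5 in a single stage, through one transition state. It reasoned that the ester group should pull electron density from N1 and leave a weaker nucleophile. It thought fluoride would be a poor leaving group at C9. The forecaster concluded that both would push the barrier up. It argued that a reluctant fluoride should place the transition state late. The forecaster assumed that N1-C9 would change before C9-F5, since N1 would need to begin binding before C9-F5 could lengthen.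

Now I follow the path. I need my conventions fixed. What follows is electronic energy at B3LYP-D3(BJ)/ma-def2-SVP (with p functions on hydrogen) in a conductor-like polarizable continuum model of acetonitrile wherever nothing else is named, with each barrier counted from the complex of the two partners; the geometries were optimised in that medium too. By bond order is meant the Wiberg bond order in the IAO basis, by charge the IAO charge.

I watch N1-C9 and C9-F5. 2% into the stretch of the path in which the bonds change, the electronic energy at B3LYP-D3(BJ)/ma-def2-SVP (with p functions on hydrogen) in a conductor-like polarizable continuum model of acetonitrile stands at 9.3 kcal/mol above the complex of the two partners; N1-C9 is 2.68 Å long (bond order 0.03), C9-F5 is 1.54 Å long (0.73).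

Does the path have one stage or more? The blind forecast that the path would run in one stage holds: the path runs in one stage.

Now I read N1-C9 and C9-F5 again, at the saddle point. 51% into the stretch of the path in which the bonds change, the electronic energy at B3LYP-D3(BJ)/ma-def2-SVP (with p functions on hydrogen) in a conductor-like polarizable continuum model of acetonitrile stands at 27.1 kcal/mol above the complex of the two partners; N1-C9 is 2.23 Å long (bond order 0.34), C9-F5 is 2.10 Å long (0.25).

The point at 51% of that stretch is not the path's end: its energy stands 25.2 kcal/mol above the minimum at the product end of the path. The calculation finds a reaction energy in electronic energy between the minima at the two ends of the path at B3LYP-D3(BJ)/ma-def2-SVP (with p functions on hydrogen) in a conductor-like polarizable continuum model of acetonitrile that comes to 1.9 kcal/mol.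

How high is the climb? It comes out as a barrier of 27.1 kcal/mol in electronic energy above the complex of the two partners at B3LYP-D3(BJ)/ma-def2-SVP (with p functions on hydrogen) in a conductor-like polarizable continuum model of acetonitrile. Next to it stands a barrier of 35.1 kcal/mol in electronic energy above the complex of the two partners at ωB97M-V/def2-TZVP//B3LYP-D3(BJ)/ma-def2-SVP (with p functions on hydrogen) in a conductor-like polarizable continuum model of acetonitrile. The blind forecast of 32.0 kcal/mol for the barrier in electronic energy above the complex of the two partners at B3LYP-D3(BJ)/ma-def2-SVP (with p functions on hydrogen) in a conductor-like polarizable continuum model of acetonitrile came out 4.9 kcal/mol too high.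

Where does the transition state lie? The transition state lies at 51% of the stretch of the path in which the bonds change. The blind forecast that the transition state would be late does not hold: judged by how far the bond changes have come, the transition state is central.

Last question. Do N1-C9 and C9-F5 change together or one after the other? N1-C9 reaches half of its change at 60% of the stretch of the path in which the bonds change. I note the other bond too: C9-F5 reaches half of its change at 35% of that stretch. At the transition state, C9-F5 is further along than N1-C9. On the sequence, the blind forecast that N1-C9 would change before C9-F5 along the path does not hold: along the path N1-C9 lags behind C9-F5.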